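`CS[C:3](=[S:4])[O:6][C@H:7](C(F)(F)F)[CH2:1]C(C)=O`

The ring in which the bonds change has six reacting atoms at the saddle point, C1, H1, S4, C3, O6 and C7, and it belongs to the step `CS[C:3](=[S:4])[O:6][C@H:7](C(F)(F)F)[CH2:1]C(C)=O>>CS[C:3]([SH:4])=[O:6].CC(=O)/[CH:1]=[CH:7]\C(F)(F)F`. The step drawn here, read from left to right, is a Chugaev elimination.

In the reactant, C3 carries the methylthio group, is drawn double to S4 and is joined through O6 to C7. C7 bears the trifluoromethyl group and is bonded to C1, and C1 holds H1 and the carbonyl group. Reading the two sides against each other, one bond forms, H1-S4, and two break, H1-C1 and C7-O6. C1-C7 rises to a double bond, O6-C3 rises to a double bond and C3-S4 drops to a single bond. One fragment keeps C3, now with O6 and the S4-H1 unit on it, and the other is the alkene spanning C1 and C7. The transition state is s-cis: the non-reacting carbonyl group on C1 has its oxygen on the same side of its bond to C1 as the forming double bond C1-C7.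

The saddle point and the minima on both sides were optimised at B3LYP-D3(BJ)/def2-SVP, and each other level here is a single point on those geometries. How high is the barrier of this step, and how far does the number differ from one level to the next? What separates the two sides in energy? Here the level is B3LYP-D3(BJ)/def2-SVP in the gas phase, energies are told in electronic energy and a barrier is measured from the reactant at its lowest located minimum, save where something else is named.

Four other levels stand beside this one, and their shifts come first. Set against B3LYP-D3(BJ)/def2-SVP, B3LYP-D3(BJ)/def2-TZVP//B3LYP-D3(BJ)/def2-SVP lowers the barrier, counted from the reactant at its lowest located minimum, by 1.2 kcal/mol; both barriers are in electronic energy in the gas phase. Next, set against B3LYP-D3(BJ)/def2-SVP, ωB97X-D/6-311+G(d,p)//B3LYP-D3(BJ)/def2-SVP raises the barrier, counted from the reactant at its lowest located minimum, by 4.7 kcal/mol; both barriers are in electronic energy in the gas phase. For the third of them, set against B3LYP-D3(BJ)/def2-SVP, ωB97X-D/def2-SVP//B3LYP-D3(BJ)/def2-SVP raises the barrier, counted from the reactant at its lowest located minimum, by 6.1 kcal/mol; both barriers are in electronic energy in the gas phase. For the fourth, set against B3LYP-D3(BJ)/def2-SVP, ωB97X-D/def2-TZVP//B3LYP-D3(BJ)/def2-SVP raises the barrier, counted from the reactant at its lowest located minimum, by 5.1 kcal/mol; both barriers are in electronic energy in the gas phase.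

Now the barriers themselves, level by level: the barrier in electronic energy above the reactant at its lowest located minimum in the gas phase, always with the saddle point and the minima on both sides as optimised at B3LYP-D3(BJ)/def2-SVP, comes to 40.8 kcal/mol at B3LYP-D3(BJ)/def2-SVP, 39.6 kcal/mol at B3LYP-D3(BJ)/def2-TZVP, 45.5 kcal/mol at ωB97X-D/6-311+G(d,p), 46.9 kcal/mol at ωB97X-D/def2-SVP and 45.9 kcal/mol at ωB97X-D/def2-TZVP.

The remaining question concerns the two ends of the step. For the overall change the calculation gives a reaction energy that comes to 19.5 kcal/mol in electronic energy between the separate, relaxed molecules of the two sides at B3LYP-D3(BJ)/def2-SVP in the gas phase. Beside it stand a reaction energy that comes to 11.9 kcal/mol in electronic energy between the separate, relaxed molecules of the two sides at B3LYP-D3(BJ)/def2-TZVP//B3LYP-D3(BJ)/def2-SVP in the gas phase and a reaction energy that comes to 15.0 kcal/mol in electronic energy between the separate, relaxed molecules of the two sides at ωB97X-D/6-311+G(d,p)//B3LYP-D3(BJ)/def2-SVP in the gas phase. Last come a reaction energy that comes to 20.6 kcal/mol in electronic energy between the separate, relaxed molecules of the two sides at ωB97X-D/def2-SVP//B3LYP-D3(BJ)/def2-SVP in the gas phase and a reaction energy that comes to 13.9 kcal/mol in electronic energy between the separate, relaxed molecules of the two sides at ωB97X-D/def2-TZVP//B3LYP-D3(BJ)/def2-SVP in the gas phase.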